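`C[N:2]1[C:9](=[O:4])[C:1](=[O:10])[CH:5]=[C:8]1c1ccco1`

Find N2-C9 and C9-C1 in this reaction, and ask what has to be made and what has to be broken: `C[N:2]1[C:9](=[O:4])[C:1](=[O:10])[CH:5]=[C:8]1c1ccco1>>C/[N:2]=[C:8](\c1ccco1)[CH:5]=[C:1]=[O:10].[C-:9]#[O+:4]`.

The step drawn here, read from left to right, is a loss of carbon monoxide from a pyrrole-2,3-dione to an imidoylketene.

What do you have on the left? One molecule, built on a five-membered ring with a nitrogen in it. N2 carries a methyl group and is bonded to C9 and C8. C9 is a carbonyl carbon, with O4 as its oxygen, and it is bonded to C1, a second carbonyl carbon, with O10. C1 is bonded to C5, which bears one hydrogen and is drawn double to C8. C8 carries a furan ring, bonded through the carbon next to the furan oxygen.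

And on the right? Two molecules. One is the open-chain imidoylketene, with N2 as its imine nitrogen and C1 as its ketene carbon. The other is carbon monoxide, made of C9 and O4, drawn with a triple bond, a formal minus charge on C9 and a formal plus charge on O4.

Which bonds are gone? N2-C9 and C9-C1 break, and the ring opens. Which are new? You find no bond between two atoms that were unbonded on the left. Within the chain, N2-C8 rises to a double bond, C1-C5 rises to a double bond, and C5-C8 drops to a single bond.

Reaction energies are differences between the separate, relaxed molecules of the two sides; all energies are electronic energies in the gas phase; both levels are run on one set of geometries, from B3LYP-D3(BJ)/def2-SVP.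

This step's reaction energy is 42.2 kcal/mol at B3LYP-D3(BJ)/def2-SVP and 31.0 kcal/mol at ωB97M-V/def2-TZVP: a shift of -11.2 kcal/mol.

For this class (226 counted steps), the median shift is -10.5 kcal/mol and eight of ten fall between -11.2 kcal/mol and -9.6 kcal/mol; this step, one of those counted, lies at the lower end of that span.

On a further step of the class, the class's rule gives that step's reaction energy at ωB97M-V/def2-TZVP as the one at B3LYP-D3(BJ)/def2-SVP less 10.5 kcal/mol, allowing 0.9 kcal/mol (how far that span reaches from its median); that margin is on the change of level alone.

For this step the rule yields 42.2 kcal/mol less 10.5 kcal/mol, that is 31.7 kcal/mol; the calculation at ωB97M-V/def2-TZVP has 31.0 kcal/mol; the two values lie 0.7 kcal/mol apart, inside the margin.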